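The question is which bonds change between which labelled atoms in the step `C[N-:2][N+:5]#[C:8]C(F)(F)F.COC(C[C:1]#[CH:9])OC>>COC(C[c:1]1[c:8](C(F)(F)F)[n:5][n:2](C)[cH:9]1)OC`, and where the shift of its computed barrier stands in its class.

In `C[N-:2][N+:5]#[C:8]C(F)(F)F`, N2 carries a methyl group and a formal negative charge, its neighbour N5 carries a formal positive charge, and C8, joined to N5 by a triple bond, carries the trifluoromethyl group. In `COC(C[C:1]#[CH:9])OC`, the terminal carbon C9 carries a hydrogen, and C1 carries a methylene group that leads on to a carbon with two methoxy groups and a hydrogen.

The step drawn here, read from left to right, is a 1,3-dipolar cycloaddition of a nitrile imine to an alkyne.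

Two bonds form. The new bond C8-C1 joins the carbon with the trifluoromethyl group to the alkyne carbon with the side chain, and the new bond N2-C9 joins the methylated nitrogen to the alkyne carbon with the hydrogen. In `COC(C[c:1]1[c:8](C(F)(F)F)[n:5][n:2](C)[cH:9]1)OC`, the atoms N2, N5, C8, C1 and C9 stand in a five-membered ring, a pyrazole, and neither N2 nor N5 carries a formal charge. With the bonds of that ring drawn localised, the C8-N5 triple bond drops to a double bond, and the C1-C9 triple bond drops to a double bond as well. The trifluoromethyl group on C8 and the side chain on C1 stand on neighbouring ring carbons, and the methyl group on N2 stands next to the hydrogen on C9.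

Nothing was optimised in a solvent model: the gas-phase geometries are kept, and the energy in such a model is computed on them as they are; the level is B3LYP-D3(BJ)/def2-SVP throughout, and the kind of energy is electronic; a barrier is counted from the separated molecules. This step has a barrier of 3.7 kcal/mol in the gas phase and one of 5.0 kcal/mol in a conductor-like polarizable continuum model of toluene: a change of +1.3 kcal/mol. With 341 steps of this class counted, eight of ten shifts lie from +0.8 kcal/mol to +1.7 kcal/mol, around a median of +1.2 kcal/mol; this step is one of the counted; it lies within that span. For a further step that belongs to this class, the estimate of the barrier in the conductor-like model of toluene is the value in the gas phase plus 1.2 kcal/mol; that estimate has a margin of 0.5 kcal/mol (so far does the span reach from its median); the margin speaks of the shift alone and leaves open whether the continuum model is right. On the present step 3.7 kcal/mol plus 1.2 kcal/mol comes out at 4.9 kcal/mol, while the conductor-like model of toluene gives 5.0 kcal/mol; the gap, 0.1 kcal/mol, lies inside the margin; without the 1.2 kcal/mol of the rule the gap is 1.3 kcal/mol.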